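`[H]/[O+:3]=[C-:4]/[C:6](CN)=[CH2:8]`

Student: If a paper quotes a barrier for this ring closure, how much does that number depend on the level it was taken at?

Tutor: Start with the bonds. C8-C4 forms, and that is the only new bond in the step. Look at the reactant `[H]/[O+:3]=[C-:4]/[C:6](CN)=[CH2:8]`: C4 carries a formal negative charge and is drawn with a double bond to O3, which carries a hydrogen and a formal positive charge. C4 is also joined to C6, and C6 holds the aminomethyl group and a double bond to the methylene carbon C8. In the product `NC[C:6]1=[C:4]([OH:3])[CH2:8]1` the formal charges are gone. C4-O3 drops to a single bond, C4-C6 rises to a double bond, and C8-C6 drops to a single bond. C8 is already joined to C6, and C6 to C4, so the new bond closes a small carbon ring that bears the hydroxyl group. At the saddle point the reacting atoms form a ring of three atoms.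

The saddle point and the minima on both sides of it were optimised at B3LYP-D3(BJ)/def2-SVP; every other level is a single point on those geometries. What does a change of level do to the barrier? Which way does each shift go, and how high is the climb at each level?

A word on conventions: what follows is electronic energy at B3LYP-D3(BJ)/def2-SVP in the gas phase wherever nothing else is named, with each barrier counted from the minimum at the reactant end of the path.

Take the shifts by level name, beginning with the close relative of the geometry's own level. In the calculation, going from B3LYP-D3(BJ)/def2-SVP to B3LYP/def2-SVP//B3LYP-D3(BJ)/def2-SVP, in electronic energy in the gas phase, moves the barrier, counted from the minimum at the reactant end of the path, by 0.7 kcal/mol, which counts as about the same. Next, going from B3LYP-D3(BJ)/def2-SVP to M06-2X/def2-TZVP//B3LYP-D3(BJ)/def2-SVP, in electronic energy in the gas phase, raises the barrier, counted from the minimum at the reactant end of the path, by 1.4 kcal/mol. Finally, going from B3LYP-D3(BJ)/def2-SVP to ωB97M-V/def2-TZVP//B3LYP-D3(BJ)/def2-SVP, in electronic energy in the gas phase, raises the barrier, counted from the minimum at the reactant end of the path, by 4.6 kcal/mol.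

Now the barriers themselves, in the same order: on the geometries optimised at B3LYP-D3(BJ)/def2-SVP, the saddle point's and those of the minima on both sides, the barrier in electronic energy above the minimum at the reactant end of the path in the gas phase comes to 29.7 kcal/mol at B3LYP-D3(BJ)/def2-SVP, 29.1 kcal/mol at B3LYP/def2-SVP, 31.1 kcal/mol at M06-2X/def2-TZVP and 34.3 kcal/mol at ωB97M-V/def2-TZVP.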